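`C/[C:6]([N:5]=[C:9]=O)=[C:2](/C)O`

Which bonds have to be made and broken among C2, C6, N5 and C9 in `C/[C:6]([N:5]=[C:9]=O)=[C:2](/C)O>>C[C:6]1=[N:5][C:9](=O)[C:2]1(C)O`? A carbon-carbon bond forms, a carbon-nitrogen single bond becomes a double bond, a carbon-carbon double bond becomes a single bond and a carbon-nitrogen double bond becomes a single bond: this step and the other members of its class, steps that start from one molecule, taken from a public data set and computed anew, share this pattern of bonds. Membership goes by the changing bonds and by which of them share an atom, not by what else the molecule bears; the largest member has 10 non-hydrogen atoms.

What is the starting molecule? It is an open chain built around the double bond C2-C6. C2 bears a methyl group and a hydroxyl group. C6 bears a methyl group and N5, and N5 belongs to an isocyanate group, with a double bond from N5 to C9 and a second double bond from C9 to an oxygen atom.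

Which bond is new, and what happens to the others? C2-C9 forms, joining the carbon with the hydroxyl group to the central carbon of the isocyanate group. C2-C6 drops to a single bond, C6-N5 rises to a double bond, and N5-C9 drops to a single bond.

What shape do the reacting atoms take at the saddle point? There they form a ring of four atoms.

What does the product contain that is new? It is a four-membered ring, closed by C2-C9. C2 is now a saturated ring carbon bearing its methyl and hydroxyl groups, C6 has a double bond to N5, and C9 is a carbonyl carbon lying between N5 and C2.

Both barriers are electronic energies in the gas phase, counted from the minimum at the reactant end of the path, on geometries from B3LYP-D3(BJ)/def2-SVP. The barrier of this step: 45.5 kcal/mol at B3LYP/def2-SVP; 45.3 kcal/mol at B3LYP-D3(BJ)/def2-SVP; the move, -0.2 kcal/mol. Its class, 289 steps computed alike, has a median of -0.3 kcal/mol for that change, with eight of ten from -0.8 kcal/mol to +0.1 kcal/mol: this step lies inside that span. In the median the class hardly moves, by -0.3 kcal/mol: what matters is the allowance; for a next step of this class computed alike, add the class's median to its barrier at B3LYP/def2-SVP and allow 0.5 kcal/mol either way for the barrier at B3LYP-D3(BJ)/def2-SVP: the sum lay that near in eight of ten or more of the steps counted. Taken as it is, this step's barrier at B3LYP/def2-SVP misses the one at B3LYP-D3(BJ)/def2-SVP by 0.2 kcal/mol; once the median is added the distance is 0.1 kcal/mol (the sum: 45.2 kcal/mol): within the allowance. This step belongs to the 289 steps counted.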